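In `COc1cccc([C:1](=O)[C@@:2]2(C)[CH:6]=[CH:8][CH:5]=[CH:7]2)c1`, C2 is a ring carbon with four carbon neighbours: the methyl group, the carbonyl carbon C1, and the ring atoms C6 and C7. The whole step as drawn: `COc1cccc([C:1](=O)[C@@:2]2(C)[CH:6]=[CH:8][CH:5]=[CH:7]2)c1>>COc1cccc([C:1](=O)[C@@H:6]2[C:2](C)=[CH:7][CH:5]=[CH:8]2)c1`. As drawn, from left to right, this step is a [1,5]-sigmatropic shift of an acyl group around a cyclopentadiene ring.

Note to self, start with the reactant. It holds a cyclopentadiene ring of five carbons, and one of those carbons is saturated. That saturated atom is C2, and the two ring double bonds are C6-C8 and C5-C7. C6, C8, C5 and C7 each carry one hydrogen. C6 and C7 are the two ring neighbours of C2, so the acyl group has two adjacent ring carbons on offer, and the drawing sends it to C6. C1 is a ketone carbon: beyond C2 it holds the carbonyl oxygen and a benzene ring, and that benzene ring has a methoxy group meta to the carbonyl. So the group on the move is a meta-methoxybenzoyl group.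

Now the bonds. C1-C2 breaks and C1-C6 forms in the same step. C6-C8 drops to a single bond, and so does C5-C7. C2-C7 rises to a double bond, and C8-C5 rises to a double bond. The five ring atoms stay linked in the same sequence, the methyl group stays on C2, and C1 keeps its oxygen and its benzene ring.

What is new in `COc1cccc([C:1](=O)[C@H:6]2[CH:8]=[CH:5][CH:7]=[C:2]2C)c1` is the link from C1 to C6: C6 is now the saturated ring atom and bears the acyl group and a hydrogen, while C2 is an alkene carbon bearing the methyl group. C6 in the product is drawn as a stereocentre; C2 in the reactant is not one, and has a stereo mark only because the labels tell its two identical ring branches apart.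

Both barriers are electronic energies in the gas phase, counted from the reactant at its lowest located minimum, on geometries from B3LYP-D3(BJ)/def2-SVP. The barrier of this step: 26.7 kcal/mol at B3LYP-D3(BJ)/def2-SVP; 26.3 kcal/mol at B3LYP-D3(BJ)/def2-TZVP; the move, -0.4 kcal/mol. Eight of ten of the 136 steps of its class computed alike show a move between -0.4 kcal/mol and +0.8 kcal/mol, with a median of +0.3 kcal/mol: this step lies at the lower edge of that span. Between B3LYP-D3(BJ)/def2-SVP and B3LYP-D3(BJ)/def2-TZVP the class's median move is small, +0.3 kcal/mol: on a next step of this class computed alike it is the allowance that counts: 0.7 kcal/mol around the barrier at B3LYP-D3(BJ)/def2-SVP with the median added, as in eight of ten or more of these steps. This step's own sum, 27.0 kcal/mol, misses its barrier at B3LYP-D3(BJ)/def2-TZVP by 0.7 kcal/mol: within the allowance; taken as it is, the barrier at B3LYP-D3(BJ)/def2-SVP misses that at B3LYP-D3(BJ)/def2-TZVP by 0.4 kcal/mol; this step is itself among the 136 steps counted.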